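What changes in this step, and what margin do I keep on the barrier of a further step of its kind?

Start with what sits on the reacting atoms in the drawing: `C[C:1](=O)[N:4](C)/[CH:5]=[N:7]/c1ccccc1Cl>>C[C:1](=O)[N:7](c1ccccc1Cl)/[CH:5]=[N:4]/C`.

As drawn, from left to right, this step is a 1,3-shift of an acyl group between the two nitrogens of an amidine.

In the reactant, N4 has three partners: a methyl group, the acetyl group through its carbonyl carbon C1, and C5. Besides N4, C1 bears a methyl group and a doubly bonded oxygen. C5 carries one hydrogen and links the two nitrogens, with its double bond to N7. N7 bears a benzene ring, and the ring carbon next to the point of attachment holds a chlorine atom.

Now the bonds. C1-N4 breaks and C1-N7 forms. N4-C5 rises to a double bond, and C5-N7 drops to a single bond.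

The product is an isomer of the reactant. In it, N7 has three carbon partners: C1, C5 and the ring carbon. N4 has two: C5 and its methyl carbon.

Every structure stays as optimised in the gas phase; a solvent model changes the energy alone; every barrier here is an electronic energy at B3LYP-D3(BJ)/def2-SVP; a barrier is counted from the reactant at its lowest located minimum.

This step has a barrier of 38.6 kcal/mol in the gas phase and one of 38.3 kcal/mol in a conductor-like polarizable continuum model of toluene: a change of -0.3 kcal/mol.

With 86 steps of this class counted, the median of the shifts is -1.1 kcal/mol, and -2.0 kcal/mol to -0.4 kcal/mol is the span of eight in ten; this step, itself counted, lies above that span.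

When a further step of the class is taken up, the class's rule gives that step's barrier in the conductor-like model of toluene as the one in the gas phase less 1.1 kcal/mol, the margin being 0.9 kcal/mol, the farthest that the span runs from its median; no error of a continuum model is in that margin, only the spread of the shift; at 0.9 kcal/mol the margin is over half of the median's 1.1 kcal/mol: the rule says which way the barrier shifts rather than how far.

Carried out on this step, the rule gives 38.6 kcal/mol less 1.1 kcal/mol, that is 37.5 kcal/mol; the calculation in the conductor-like model of toluene gives 38.3 kcal/mol, a distance of 0.8 kcal/mol, inside the margin; the barrier in the gas phase, left as it is, lies 0.3 kcal/mol from the value computed in the conductor-like model of toluene: nearer than the rule's estimate; the margin goes by the span's longer side, so a step past the end that lies nearer the median may still be inside it.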